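`CC(=O)[C:4]#[N+:1][O-:2].COC[C:7](c1ncco1)=[O:8]`

The bonds that have to be made are C4-O8 and O2-C7, and the drawing to read them from is `CC(=O)[C:4]#[N+:1][O-:2].COC[C:7](c1ncco1)=[O:8]>>COC[C@@:7]1(c2ncco2)[O:2][N:1]=[C:4](C(C)=O)[O:8]1`. As drawn, from left to right, this step is a 1,3-dipolar cycloaddition of a nitrile oxide to a carbonyl group. Partner A is `CC(=O)[C:4]#[N+:1][O-:2]`, which bears N1, O2 and C4, and partner B is `COC[C:7](=[O:8])c1ncco1`, which bears C7 and O8. As drawn, no bond is broken outright: C4-N1 goes from triple to double, and O8-C7 drops to a single bond. C4 carries an acetyl group, while C7 carries a methoxymethyl group and a five-membered ring holding nitrogen and oxygen. The product ring holds C7, O2, N1, C4 and O8, five atoms in all.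

What has to be known? How close do the two ends stand at the saddle point, how far has the bonding come, which partner gives electrons, what does the bending cost, and how high is the climb? These are questions for the calculation.

Geometry comes first. The saddle point, with a single imaginary frequency of 392i cm-1, shows lengths of 1.91 Å for C4-O8 and 2.20 Å for O2-C7 at the transition state. The finished ring has C4-O8 measuring 1.36 Å at the product end of the path and O2-C7 measuring 1.44 Å.

How far has the bonding come? The bond orders are of Wiberg's kind, in the IAO basis and the charges are IAO charges, at B3LYP-D3(BJ)/def2-SVP. The new bonds carry a bond order of 0.35 for C4-O8 at the transition state and a bond order of 0.25 for O2-C7. On average the two forming bonds stand at 30% of their change in bond order, and this is an early transition state. Does the path pause on the way? Along the path the bonds change in one stage.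

Which partner gives electrons? Partner A has given up 0.04 e of charge at the transition state, and partner B has taken up 0.04 e of charge at the transition state. The orbitals belong beside that charge flow: the gap from the HOMO of partner A to the LUMO of partner B at B3LYP-D3(BJ)/def2-SVP, 5.5 eV, is larger than the gap from the HOMO of partner B to the LUMO of partner A at B3LYP-D3(BJ)/def2-SVP, 4.7 eV.

Energies come next, and the level is ωB97M-V/def2-TZVP//B3LYP-D3(BJ)/def2-SVP in the gas phase, the energies are given in electronic energy and a barrier is counted from the separated molecules, unless something else is named. What does it cost to bend each partner into shape? The electronic distortion energy of partner A at B3LYP-D3(BJ)/def2-SVP in the gas phase, 25.0 kcal/mol, is larger than that of partner B, 7.3 kcal/mol. Set against that cost stands an electronic interaction energy of -25.3 kcal/mol between the two distorted partners at the transition state at B3LYP-D3(BJ)/def2-SVP in the gas phase.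

How high is the climb, then? The calculation gives a barrier that comes to 10.7 kcal/mol above the separated molecules, in electronic energy at ωB97M-V/def2-TZVP//B3LYP-D3(BJ)/def2-SVP in the gas phase. And where does the step end? It closes with a reaction energy of -37.0 kcal/mol between the separate, relaxed molecules of the two sides, in electronic energy at ωB97M-V/def2-TZVP//B3LYP-D3(BJ)/def2-SVP in the gas phase.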